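`C[C:4](=[O:2])[C@@H:5](c1ccncc1)[SiH3:3]>>C/[C:4]([O:2][SiH3:3])=[CH:5]\c1ccncc1`

`C[C:4](=[O:2])[C@@H:5](C(F)(F)F)[SiH3:3]>>C/[C:4]([O:2][SiH3:3])=[CH:5]\C(F)(F)F`

The two reactions shown share their class: either one, taken from left to right as drawn, is a 1,3-shift of a silyl group from carbon to oxygen.

Both the 4-pyridyl member and the trifluoromethyl member contain the same reacting atoms: the oxygen O2, the carbon C4 that bears a methyl group, the carbon C5 and the silicon Si3 of the silyl group. On the left-hand side of each reaction stands a ketone: C4 is double-bonded to O2 and single-bonded to C5, and C5 carries a hydrogen, Si3 and the varied group. On the right-hand side stands a silyl enol ether: Si3 sits on O2, and C5 carries the hydrogen and the varied group. In both reactions, Si3-O2 forms and Si3-C5 breaks; C4-O2 drops to a single bond, and C5-C4 rises to a double bond. The one group changed from member to member is the substituent on C5. In the 4-pyridyl member it is a six-membered ring with one nitrogen, bonded to C5 through the ring carbon opposite that nitrogen. In the trifluoromethyl member it is a carbon bearing three fluorines. On both sides of each reaction this group sits directly on C5, an atom whose bonds change.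

The same structures, those optimised in the gas phase, are used in both media; the level B3LYP-D3(BJ)/def2-SVP and electronic energy are common to the four reaction energies; lower means further towards the negative; at 1.0 kcal/mol or less apart, two reaction energies are too close to call; both reaction energies are defined alike: the difference between the reactant and the product, each at its lowest located minimum, with the left-hand side subtracted.

In the gas phase the 4-pyridyl member shows a reaction energy of -8.5 kcal/mol, the trifluoromethyl member one of -7.2 kcal/mol: the 4-pyridyl member is lower in reaction energy by 1.3 kcal/mol.

The 4-pyridyl member's reaction energy in a conductor-like polarizable continuum model of toluene amounts to -7.4 kcal/mol, the trifluoromethyl member's to -6.3 kcal/mol; the difference comes to 1.1 kcal/mol, and the lower value belongs to the 4-pyridyl member.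

Run the trifluoromethyl member's reaction forwards and the 4-pyridyl member's backwards, on paper: the energy of that exchange is the trifluoromethyl member's reaction energy less the 4-pyridyl member's.

From the gas phase to the conductor-like model of toluene, +1.1 kcal/mol is the shift of the 4-pyridyl member's reaction energy and +0.9 kcal/mol that of the trifluoromethyl member's: the difference goes from +1.3 kcal/mol to +1.1 kcal/mol, a change of 0.2 kcal/mol.

The count for this class covers 196 pairs built from 185 reactions: signs aside, the median is 1.0 kcal/mol for a reaction energy's shift and 0.2 kcal/mol for a difference's change, and 0.4 kcal/mol bounds the change in eight pairs out of ten; a lower member is named in the gas phase in 145 pairs; in the conductor-like model of toluene that member stays lower in 143, gives way in none, and the call is too close in 2; this pair is part of that count.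

If the pair is a new one of this class, take the difference as it stands in the gas phase and use that value in the conductor-like model of toluene: eight pairs out of ten stay within 0.4 kcal/mol; the lower member stays the lower in 143 of 145 pairs that can be ranked; one reaction energy alone shifts by 1.0 kcal/mol in the median, at least double the 0.2 kcal/mol of a difference; the accuracy of the continuum model is not what these counts test.

Held against that rule, this pair's difference changes by 0.2 kcal/mol, within the rule's 0.4 kcal/mol; the 4-pyridyl member stays the lower member, in the gas phase and in the conductor-like model of toluene.

How often such an estimate holds was counted on some computed cases of the class; for further cases it may hold less often.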